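Question: how high is the barrier for the fragmentation of `CC(O)OC(=O)C(O)O` into `OCO`, `CC=O` and `O=C=O`, and what does its transition state look like?

The forecaster could see the drawn structures, the bonds that change, the method and the medium. It could see no energy, no length and no bond order. The labelled reaction is `C[CH:2]([OH:4])[O:1][C:3](=O)[CH:9](O)O>>O[CH2:9]O.C[CH:2]=[O:4].O=[C:3]=[O:1]`. From the drawing alone the changes can be listed. The hydroxyl hydrogen H4 leaves O4, so O4-H4 breaks. The same hydrogen arrives at the carbon bearing two hydroxyl groups, where C9-H4 forms. The ester link C2-O1 breaks, and the carbon-carbon bond C9-C3 breaks as well. The reacting atoms form a ring of six atoms at the transition state.

The forecaster reasoned that delivering a hydrogen to carbon would be the costly part of the step. It argued that C9 would have to take up negative character while its bond to the carboxyl carbon gives way, and that the two hydroxyl groups on it would help only weakly. The forecaster thought that the release of carbon dioxide would pull the reaction forward, and that a neutral cyclic arrangement would keep the cost below that of a path in separate steps. The hemiacetal carbon was expected to let go of O1 readily, since O4 would already be pushing electrons in toward the new carbonyl group. The forecaster therefore expected the ester link to be stretched at the saddle point. The new bond to hydrogen was expected to be still long there. With bond breaking under way and the hydrogen undelivered, the forecaster judged that the transition state would be central.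

Now the calculation, geometry before energy. The optimised saddle point has a C2-O1 distance of 2.07 Å at the transition state, against a C2-O1 distance of 1.47 Å at the reactant end of the path. On this stretched ester link, the blind forecast of 2.00 Å for C2-O1 at the transition state came out 0.07 Å too short, which counts as a hit. For the arriving hydrogen the same structure shows a C9-H4 distance of 1.52 Å and an O4-H4 distance of 1.13 Å. The forecast of 1.45 Å for C9-H4 came out 0.07 Å too short, which counts as a hit.

How far have the bonds come? Here charges are IAO charges and bond orders are Wiberg bond orders in the IAO basis, at B3LYP-D3(BJ)/def2-SVP. In the breaking pair of heavy-atom bonds, C2-O1 stands at 70% of its change in bond order at the transition state and C9-C3 stands at 60% of its change in bond order. In the hydrogen transfer, O4-H4 stands at 37% of its change in bond order and C9-H4 stands at 31% of its change in bond order. Over the set, the four forming and breaking bonds have made 49% of their change in bond order on average. As to where the saddle point lies, the blind forecast that the transition state would be central holds: the saddle point is central.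

The energy remains, and what follows is electronic energy at M06-2X/def2-TZVP on geometries from B3LYP-D3(BJ)/def2-SVP in the gas phase wherever nothing else is named, with each barrier counted from the minimum at the reactant end of the path. The climb comes out as a barrier of 71.3 kcal/mol in electronic energy above the minimum at the reactant end of the path at M06-2X/def2-TZVP//B3LYP-D3(BJ)/def2-SVP in the gas phase. Set against that number, the blind forecast of 42.0 kcal/mol for the barrier in electronic energy above the minimum at the reactant end of the path at M06-2X/def2-TZVP//B3LYP-D3(BJ)/def2-SVP in the gas phase came out 29.3 kcal/mol too low.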